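`CO[C@@H:1]([CH2:3][CH:9]=[CH2:7])[CH:6]=[CH2:2]>>CO/[CH:1]=[CH:6]\[CH2:2][CH2:7][CH:9]=[CH2:3]`

`FC(F)(F)[C@H:1]([CH2:3][CH:9]=[CH2:7])[CH:6]=[CH2:2]>>FC(F)(F)/[CH:1]=[CH:6]\[CH2:2][CH2:7][CH:9]=[CH2:3]`

The two reactions shown share their class: either one, taken from left to right as drawn, is a Cope rearrangement.

The methoxy member and the trifluoromethyl member share a chain of six carbons, labelled alike, and the same bond changes. Left-hand side of each: an open-chain molecule with double bonds C6-C2 and C7-C9, and between them C1 and C3, joined by the single bond C3-C1. C1 is a stereocentre here, carrying one hydrogen, C3, C6 and the changed group. Right-hand side of each: another open chain, with double bonds C1-C6 and C9-C3, and between them C2 and C7.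

Now the changes. C7-C2 forms, a new single bond between the two terminal methylene carbons of the left-hand side. C3-C1 breaks. C6-C2 and C7-C9 each drop to a single bond. C1-C6 and C9-C3 each rise to a double bond.

The changed group is methoxy in one member, bound to C1 through its oxygen, and trifluoromethyl in the other, bound to C1 through its carbon. On the left-hand side it sits on C1, an atom whose bonds change, at one end of the bond that breaks. On the right-hand side it is again on C1, now a double-bonded carbon that is no stereocentre, and it is drawn on the same side of C1-C6 as C2.

Both reaction energies are defined alike: the difference between the reactant and the product, each at its lowest located minimum, with the left-hand side subtracted; the structures of reactants and products were optimised once, at B3LYP-D3(BJ)/def2-SVP, and both levels use them; reaction energies are ranked with their signs, the more negative being the lower, and not ranked at 1.0 kcal/mol or less apart; the four reaction energies are electronic energies, computed for the gas phase.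

The methoxy member's reaction energy at B3LYP-D3(BJ)/def2-SVP amounts to -3.1 kcal/mol, the trifluoromethyl member's to 1.6 kcal/mol, so that the methoxy member lies 4.7 kcal/mol lower.

At ωB97M-V/def2-TZVP, -1.3 kcal/mol is computed as the reaction energy of the methoxy member, 2.6 kcal/mol as that of the trifluoromethyl member, so that the methoxy member lies 3.9 kcal/mol lower.

On paper, the trifluoromethyl member's reaction forwards and the methoxy member's backwards add up to an exchange, whose energy is the trifluoromethyl member's reaction energy less the methoxy member's.

The shifts from B3LYP-D3(BJ)/def2-SVP to ωB97M-V/def2-TZVP are +1.8 kcal/mol (the methoxy member) and +1.0 kcal/mol (the trifluoromethyl member); that takes the difference from +4.7 kcal/mol to +3.9 kcal/mol: a change of 0.8 kcal/mol.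

Within the class (249 counted pairs from 192 reactions), by size, reaction energies shift by 1.7 kcal/mol in the median and differences change by 0.7 kcal/mol; eight in ten differences change by no more than 1.3 kcal/mol; a lower member is named at B3LYP-D3(BJ)/def2-SVP in 184 pairs; at ωB97M-V/def2-TZVP that member stays lower in 155, gives way in none, and the call is too close in 29; this pair was itself counted.

On a further pair from this class, the difference at B3LYP-D3(BJ)/def2-SVP serves as the estimate at ωB97M-V/def2-TZVP, to within 1.3 kcal/mol eight times out of ten; the ranking is kept in 155 of 184 ranked pairs; for a single reaction energy the median shift is 1.7 kcal/mol, two times the difference's 0.7 kcal/mol or more; what is measured is the change of level, not the error of either level.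

Carried over unchanged, this pair's difference would be off by 0.8 kcal/mol, within the 1.3 kcal/mol allowed; the ranking is the same both times: the methoxy member lies lower at B3LYP-D3(BJ)/def2-SVP and at ωB97M-V/def2-TZVP.

How often such an estimate holds was counted on some computed cases of the class; for further cases it may hold less often.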